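Notes to self: groups on the reacting atoms come first, read off `C/[N+:7]([CH2-:9])=[CH:6]/C#N.COC(=O)[CH:4]=[CH2:8]>>COC(=O)[C@H:4]1[C@H:6](C#N)[N:7](C)[CH2:9][CH2:8]1`. On the azomethine ylide, C6 carries the cyano group and one hydrogen, and a double bond links it to N7. N7 carries the positive charge and a methyl group. C9 is a methylene end attached to N7, and it carries the negative charge. The alkene is methyl acrylate: C4 carries the methyl ester group and one hydrogen, and C8 is the terminal methylene end.

As drawn, from left to right, this step is a 1,3-dipolar cycloaddition of an azomethine ylide to an alkene.

The labels pair the ends like this: C6 meets C4, and C9 meets C8. C6-C4 forms between the two carbons that carry the substituents, cyano on one side and ester on the other. C9-C8 forms between the two unsubstituted ends. C4-C8 and C6-N7 each drop to a single bond. The ylide brings three atoms to the new ring, C6, N7 and C9, and the alkene brings two, C4 and C8. The transition state of this step is endo, with the ester carbonyl group s-cis to the reacting C4-C8 double bond.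

What is new in the product is a saturated five-membered ring containing one nitrogen, closed by those two new bonds, with the formal charges gone. The ester group on C4 and the cyano group on C6 now stand on neighbouring ring atoms, and N7 keeps its methyl group as a neutral ring nitrogen. C4 and C6 are stereocentres, each drawn with a defined configuration.

Electronic energies in the gas phase, barriers from the complex of the two partners; both levels on geometries from B3LYP-D3(BJ)/def2-SVP. At M06-2X/def2-TZVP the saddle point lies 4.6 kcal/mol below the separated molecules and above the complex to which they first bind, 8.7 kcal/mol below them: the barriers here count from that complex. Between M06-2X/def2-TZVP and ωB97M-V/def2-TZVP this step's barrier moves by -0.1 kcal/mol: from 4.1 kcal/mol to 4.0 kcal/mol. Over 308 steps of the class, computed alike, that change has a median of -0.3 kcal/mol; its middle eight tenths run from -0.6 kcal/mol to +0.2 kcal/mol: this step lies inside that span. A small median move, -0.3 kcal/mol: what counts on a next step of this class computed alike is the allowance, 0.5 kcal/mol around the barrier at M06-2X/def2-TZVP with the median added: it held in eight of ten or more of these steps. For this step the sum is 3.8 kcal/mol and the barrier at ωB97M-V/def2-TZVP 4.0 kcal/mol: 0.2 kcal/mol apart, within the allowance; taken as it is, the barrier at M06-2X/def2-TZVP misses that at ωB97M-V/def2-TZVP by 0.1 kcal/mol; this step is itself among the 308 steps counted.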